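Which groups sit on the reacting atoms of `O=[C:4]1[CH2:9][CH2:2][C@@H:8]1c1ccccn1>>O=[C:4]=[CH2:9].c1ccc([CH:8]=[CH2:2])nc1`? C4 carries the carbonyl oxygen, C9 and C2 are methylene carbons, and C8 bears one hydrogen and a pyridine ring, attached through the ring carbon next to the ring nitrogen. The step drawn here, read from left to right, is a [2+2] cycloreversion of a cyclobutanone to a ketene and an alkene.

What is the molecule on the left? It is a ketone whose carbonyl carbon belongs to a four-membered ring made of carbon alone. In that ring C4 is bonded to C9 and to C8, and C2 is bonded to C9 and to C8. C8 is the one stereocentre of the molecule.

What stands on the right? There are two molecules. One is ketene, made of C4, its oxygen and C9 with two hydrogens. The other is the vinyl compound of pyridine, an alkene whose two carbons are C8 and C2, and C8 is no stereocentre there.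

Which bonds are gone, and what is new? C9-C2 breaks and C8-C4 breaks; these two ring bonds share no atom. C9-C4 rises to a double bond, which leaves C4 with two double bonds, one to oxygen and one to C9. C2-C8 rises to a double bond, the one of the alkene.

Electronic energies in the gas phase are used throughout; the two levels differ in how the energy is computed, not in the structures: the geometries are those of B3LYP-D3(BJ)/def2-SVP; each reaction energy is taken between the separate, relaxed molecules of the two sides. This step's reaction energy reads 22.7 kcal/mol at M06-2X/def2-TZVP and 25.3 kcal/mol at ωB97M-V/def2-TZVP; the shift is +2.6 kcal/mol. In this class, with 53 steps counted, shifts run from +2.0 kcal/mol to +2.7 kcal/mol in eight cases of ten, with a median of +2.3 kcal/mol; among those counted, this step lies inside that span. Given a further step of the class, add 2.3 kcal/mol to its reaction energy at M06-2X/def2-TZVP to estimate the one at ωB97M-V/def2-TZVP; 0.4 kcal/mol is the margin (how far that span reaches from its median); that margin is on the change of level alone. Applied to this step, the rule turns 22.7 kcal/mol into 25.0 kcal/mol (plus 2.3 kcal/mol); the value computed at ωB97M-V/def2-TZVP is 25.3 kcal/mol, 0.3 kcal/mol away, inside the margin.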